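Student: How close can somebody get to the transition state of this ring contraction with nothing but the drawn structures to go on?

Let us begin with what the forecaster could see, and what not. It had the two structures, `C=[C:1]1O[C:4](O)=[C:9](N)[N:6]1C` and `C=[C:1]1O[C@:4]1(O)/[C:9](N)=[N:6]/C`, the list of bonds that change, the level and the medium. It had no energy, no length and no bond order from the calculation.

The structures themselves say this. The reactant is a five-membered ring in which C1 carries a methylene group outside the ring and sits between the ring oxygen and N6. C4 bears a hydroxyl group, C9 an amino group, N6 a methyl group. In the step N6-C1 breaks and C4-C1 forms. What remains is a three-membered ring of C1, the oxygen and C4, with C9 and N6 now outside it. C4-C9 drops to a single bond, and N6-C9 rises to a double bond. The reacting atoms C1, C4, C9 and N6 form a ring of four atoms at the transition state.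

The forecaster reasoned that a shift of C1 from nitrogen to carbon through so tight a four-centre arrangement would get no great help from the orbitals. It thought that the hydroxyl and amino groups should push electron density toward C4, and that this would ease the new bond somewhat. The forecaster judged that the loss of the bond to nitrogen and the closing of the small ring would outweigh that help, so it expected a high barrier. The forecaster also assumed that the step would cost energy, and from that it inferred that the transition state should be late. It pictured the new bond as already fairly short and the breaking bond as already stretched past a normal single bond, and it expected the new bond to be the slightly longer of the two.

Now to the saddle point that was located. It has a single imaginary frequency of 581i cm-1, and the path has a single stage. Take the new bond to start with: the optimised structure shows a C4-C1 distance of 1.78 Å at the transition state, against a C4-C1 distance of 1.44 Å at the product end of the path. The blind forecast of 2.05 Å for C4-C1 at the transition state is 0.27 Å longer than the calculated value. The bond to nitrogen starts from an N6-C1 distance of 1.38 Å at the reactant end of the path and stands at the saddle point as an N6-C1 distance of 1.96 Å at the transition state. On that length, the forecast of 1.98 Å for N6-C1 is 0.02 Å longer than the calculated value and counts as a hit. The guess that the new bond would be the slightly longer of the two does not hold: it is the shorter.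

How far along are the two bonds? A word on definitions is needed here: bond orders are Wiberg bond orders in the IAO basis and charges are IAO charges, at B3LYP-D3(BJ)/def2-SVP. By that count C4-C1 has covered 48% of the way to its product bond order at the transition state, and N6-C1 has covered 62% of the way to its product bond order. On average the two forming and breaking bonds stand at 55% of their change in bond order. As for where the saddle point sits on the path, the blind forecast that the transition state would be late does not hold: the transition state is central.

The two bonds that only change their order can be read at the same point: the calculation finds an N6-C9 bond order of 1.45 at the transition state and a C4-C9 bond order of 1.13.

That leaves the energies. The convention: energies are given in electronic energy at ωB97M-V/def2-TZVP//B3LYP-D3(BJ)/def2-SVP in the gas phase, unless something else is named, and a barrier is counted from the minimum at the reactant end of the path. The product side is reached with a reaction energy of 15.4 kcal/mol in electronic energy between the minima at the two ends of the path at ωB97M-V/def2-TZVP//B3LYP-D3(BJ)/def2-SVP in the gas phase. For the height of the saddle point two other functionals come in beside the main one, giving a barrier in electronic energy above the minimum at the reactant end of the path at B3LYP-D3(BJ)/def2-SVP in the gas phase that comes to 72.2 kcal/mol and a barrier in electronic energy above the minimum at the reactant end of the path at M06-2X/def2-TZVP//B3LYP-D3(BJ)/def2-SVP in the gas phase that comes to 73.2 kcal/mol. The value to be judged is a barrier in electronic energy above the minimum at the reactant end of the path at ωB97M-V/def2-TZVP//B3LYP-D3(BJ)/def2-SVP in the gas phase that comes to 71.8 kcal/mol. The blind forecast of 55.0 kcal/mol for the barrier in electronic energy above the minimum at the reactant end of the path at ωB97M-V/def2-TZVP//B3LYP-D3(BJ)/def2-SVP in the gas phase lies 16.8 kcal/mol under the calculated value.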